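Begin with the ring of six reacting atoms at the saddle point of this step, `FC(F)(F)[C:1]#[C:4][CH2:9][B:3]1OCCO1.C[CH:6]=[O:7]>>C[C@H:6]([C:1](C(F)(F)F)=[C:4]=[CH2:9])[O:7][B:3]1OCCO1`: C1, C4, C9, B3, O7 and C6. What can you read off the drawing before any energy comes in? Take the boron compound on the left. B3 stands in a five-membered ring with two oxygen atoms and two carbons, and outside that ring it is bonded to the methylene carbon C9. C9 is bonded to C4, C4 is joined to C1 by a triple bond, and C1 carries the trifluoromethyl group. In the other molecule, C6 is the carbonyl carbon, with a methyl group and a hydrogen on it and a double bond to O7.

Now the right-hand side. Which bonds have to change? Two bonds form, C1-C6 and B3-O7, and one breaks, C9-B3. C4-C9 rises to a double bond, and O7-C6 drops to a single bond. C1-C4, triple on the left, is drawn double on the right, and C9 has become a methylene end.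

As drawn, from left to right, this step is a propargylboration of an aldehyde, in which the far end of the triple bond takes the carbonyl carbon over a ring of six.

What is open? How high is the saddle point above the complex, and how much energy does the whole step release? And how far do those two numbers differ from one level to another?

Where do the structures come from? The saddle point and the minima on both sides were optimised at B3LYP-D3(BJ)/def2-SVP, and every other level here is a single point on those geometries. Unless something else is named, barriers are counted from the complex of the two partners and given in electronic energy, in the gas phase, at B3LYP-D3(BJ)/def2-SVP.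

Start with the level of the optimisation, where the calculation gives a barrier of 11.8 kcal/mol in electronic energy above the complex of the two partners at B3LYP-D3(BJ)/def2-SVP in the gas phase. For the step from end to end, you get a reaction energy of -35.6 kcal/mol in electronic energy between the minima at the two ends of the path at B3LYP-D3(BJ)/def2-SVP in the gas phase.

Which level comes next? Take the one whose name differs in the basis set alone. Here the saddle point stands at a barrier of 11.1 kcal/mol in electronic energy above the complex of the two partners at B3LYP-D3(BJ)/6-31G(d)//B3LYP-D3(BJ)/def2-SVP in the gas phase. The whole step comes to a reaction energy of -35.9 kcal/mol in electronic energy between the minima at the two ends of the path at B3LYP-D3(BJ)/6-31G(d)//B3LYP-D3(BJ)/def2-SVP in the gas phase. And set beside the starting value? From B3LYP-D3(BJ)/def2-SVP to B3LYP-D3(BJ)/6-31G(d)//B3LYP-D3(BJ)/def2-SVP the barrier, counted from the complex of the two partners, moves by 0.7 kcal/mol: the two values count as about the same; both barriers are in electronic energy in the gas phase.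

Now change the name on both counts, functional and basis set. The saddle point now comes out with a barrier of 9.0 kcal/mol in electronic energy above the complex of the two partners at PBE0-D3(BJ)/def2-TZVP//B3LYP-D3(BJ)/def2-SVP in the gas phase. For the two ends of the path, the computed value is a reaction energy of -37.2 kcal/mol in electronic energy between the minima at the two ends of the path at PBE0-D3(BJ)/def2-TZVP//B3LYP-D3(BJ)/def2-SVP in the gas phase. What is the shift? From B3LYP-D3(BJ)/def2-SVP to PBE0-D3(BJ)/def2-TZVP//B3LYP-D3(BJ)/def2-SVP the barrier, counted from the complex of the two partners, falls by 2.8 kcal/mol; both barriers are in electronic energy in the gas phase.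

One level remains. On this last pass you find a barrier of 15.9 kcal/mol in electronic energy above the complex of the two partners at ωB97X-D/def2-TZVP//B3LYP-D3(BJ)/def2-SVP in the gas phase. The step as a whole has a reaction energy of -34.1 kcal/mol in electronic energy between the minima at the two ends of the path at ωB97X-D/def2-TZVP//B3LYP-D3(BJ)/def2-SVP in the gas phase. And the shift this time? From B3LYP-D3(BJ)/def2-SVP to ωB97X-D/def2-TZVP//B3LYP-D3(BJ)/def2-SVP the barrier, counted from the complex of the two partners, rises by 4.1 kcal/mol; both barriers are in electronic energy in the gas phase.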